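Look at the drawing, class: `C1[C@@H]2CN(C(C)(C[N:4]2CC1)C)C(c1c2cccc(OC)c2n(CC2CCCCC2)c1)=O.[CH3:5][Br:1]>>COc1cccc2c(C(=O)N3C[C@H]4CCC[N@@+:4]4([CH3:5])CC3(C)C)cn(CC3CCCCC3)c12.[Br-:1]`. On the left, N4 in the substrate carries three carbon neighbours and no hydrogen. The amine part of the substrate holds a five-membered ring fused to a six-membered ring. N4 stands at the fusion of these rings, and one of its neighbours is a methylene group attached to a ring carbon bearing two methyl groups. C5 in the bromomethane carries three hydrogens and Br1. In kind, the step is a displacement of halide from an alkyl halide by a tertiary amine. Which bonds change? N4-C5 forms and C5-Br1 breaks, and on the right N4 bears a formal positive charge while Br1 stands alone as an anion. That leaves you with three questions. How far has each bond changed at the transition state, which partner gives electrons, and how high is the barrier? Take the lengths. The bromomethane has a C5-Br1 length of 1.94 Å at the path's reactant end. Next to that stand lengths of 1.94 Å for N4-C5 and 2.45 Å for C5-Br1 at the transition state. Then comes N4-C5 measuring 1.50 Å at the path's end. And the bonding at the transition state? For these numbers, bond orders (Wiberg) and charges were taken from GFN2-xTB. The calculation returns N4-C5 with a bond order of 0.39 at the transition state and C5-Br1 with a bond order of 0.56. The optimised structure also has an angle N4-C5-Br1 of 179° in the transition state. Which partner gives electrons? The substrate has given up charge at the transition state, and the bromomethane has taken up charge at the transition state. Now the energy: barriers count from the separate molecules, as gas-phase free energy (low modes after Grimme, 298 K, 1 atm), save where noted. Behind the energies and coordinates stands the neural network potential OrbMol v2. For this step you get a 33.2 kcal/mol barrier. The barrier comes from one initial conformer. The potential was built to copy ωB97M-V/def2-TZVPD.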